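Which bonds does `C[N+:4]([C-:1](c1ccc(Cl)cc1)[CH:9]=[CH2:7])=[CH2:2]>>C[N:4]1[C:1](c2ccc(Cl)cc2)=[CH:9][CH2:7][CH2:2]1` make and change, and what does the barrier of this step come to in two kinds of calculation, beside the other steps of its class? C2-C7 has to be made as a new bond; N4-C2 drops to a single bond, C9-C7 drops to a single bond, and C1-C9 rises to a double bond. The step drawn here, read from left to right, is a 1,5-electrocyclisation of a C-vinyl azomethine ylide.

The reactant is one open-chain molecule with two formal charges on neighbouring atoms: N4 bears the plus charge and C1 the minus charge. N4 carries a methyl group, a single bond to C1 and a double bond to C2. C2 is a methylene end with two hydrogens. C1 carries a para-chlorophenyl ring, bonded through one of its ring carbons, and a single bond to C9. C9 bears one hydrogen and a double bond to C7, the other methylene end. The atoms C2, N4, C1, C9 and C7 therefore form a chain of five, and its two end atoms are the ones that meet. The methyl group and the para-chlorophenyl ring stay on the same atoms on both sides of the arrow, and no hydrogen changes place.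

The new bond C2-C7 closes a five-membered ring of N4, C1, C9, C7 and C2. In the product the formal charges are gone: N4 is a neutral ring nitrogen that keeps its methyl group, C1 and C9 share the ring double bond, and C2 and C7 are ring methylene groups.

Geometries from B3LYP-D3(BJ)/def2-SVP; on them electronic energies in the gas phase, barriers from the reactant at its lowest located minimum. This step's barrier is 10.7 kcal/mol at B3LYP-D3(BJ)/def2-SVP and 11.1 kcal/mol at B3LYP-D3(BJ)/def2-TZVP: it moves by +0.4 kcal/mol. Of its class 93 steps are computed alike: for them that move has a median of +0.5 kcal/mol, and eight of ten lie between +0.3 kcal/mol and +1.0 kcal/mol: this step lies inside that span. The class's median move, +0.5 kcal/mol, is small: what counts on a next step of this class computed alike is the allowance: the barrier at B3LYP-D3(BJ)/def2-SVP with the median added came within 0.5 kcal/mol of the barrier at B3LYP-D3(BJ)/def2-TZVP in eight of ten or more of these steps. For this step too the sum came within the allowance: 11.2 kcal/mol, 0.1 kcal/mol from its barrier at B3LYP-D3(BJ)/def2-TZVP; without the median added the miss is 0.4 kcal/mol; this step is itself among the 93 steps counted.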